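The bonds to be made in `[CH2:6]=[NH+:4][CH2-:8].CO/[CH:1]=[CH:2]/C>>CO[C@H:1]1[CH2:8][NH:4][CH2:6][C@@H:2]1C` are two, C6-C2 and C8-C1, and the drawing marks none as broken. C6 and C8 are the two carbon ends of `[CH2:6]=[NH+:4][CH2-:8]`, joined through N4, which carries the formal positive charge, while C8 carries the formal negative one. C1 and C2 are the alkene carbons of `C/[CH:2]=[CH:1]/OC`; C1 bears the methoxy group and C2 the methyl group. The double bond C6-N4 drops to a single bond, and C2-C1 drops to a single bond as well. C2 ends up bonded to C6 and C1 to C8, which closes a ring of five atoms: C1, C8, N4, C6 and C2. In that ring N4 is neutral and keeps its hydrogen, C6 and C8 are methylene groups, and C1 and C2 are the two stereocentres.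

The two partners can meet along two paths. Path 1 leads to `CO[C@H:1]1[CH2:8][NH:4][CH2:6][C@@H:2]1C`, path 2 to `CO[C@@H:1]1[CH2:8][NH:4][CH2:6][C@H:2]1C`. Both make the same bonds, C6-C2 and C8-C1, and the two product drawings carry opposite configuration at C1 and again at C2. These are mirror images, and the hand drawn is arbitrary: each path gives both enantiomers. The paths go by name: the transition state of path 1 is endo, that of path 2 exo, both named from the methyl group, and in each the reacting atoms form a ring of five atoms.

Throughout, by bond order is meant the Wiberg bond order in the IAO basis, by charge the IAO charge, at B3LYP-D3(BJ)/def2-SVP. Several questions stand open. How high is the barrier on each path? Within each transition state, has one of the two forming bonds come further than the other? At what point of the path does each transition state stand? And what, in the structures at those points, sets the two paths apart?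

On the energies, unless the sentence names something else, read every energy as electronic energy at ωB97M-V/def2-TZVP on geometries from B3LYP-D3(BJ)/def2-SVP in the gas phase and every barrier as measured from the separated molecules. As to height, the barrier in electronic energy above the separated molecules at ωB97M-V/def2-TZVP//B3LYP-D3(BJ)/def2-SVP in the gas phase on path 2, 3.6 kcal/mol, and that on path 1, 4.1 kcal/mol, are about the same. In the calculation, the barrier in electronic energy above the separated molecules at ωB97M-V/def2-TZVP//B3LYP-D3(BJ)/def2-SVP in the gas phase of path 1 and that of path 2 lie 0.5 kcal/mol apart, which counts as about the same. Path 2 and path 1 lie too close to name a winner.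

Turning from heights to structures, the position on the path comes next: the transition state is early in both paths. Within path 1, the two forming bonds can be compared: C6-C2 and C8-C1 are about equally far along at the transition state of path 1. Path 2 receives the same question, and in the computed structure C6-C2 and C8-C1 are about equally far along at the transition state of path 2. Setting the two transition states beside each other, the two paths are about the same in the mean share of their change in bond order that the two forming bonds have made, the charge on C6, the charge on C8, the charge on C2, the charge on C1 and the synchronicity, all at the transition state. The products drawn above come next: the reaction energy in electronic energy between the separate, relaxed molecules of the two sides at ωB97M-V/def2-TZVP//B3LYP-D3(BJ)/def2-SVP in the gas phase on path 2, -70.7 kcal/mol, and that on path 1, -70.7 kcal/mol, are about the same. One other pair of barriers remains: the barrier in electronic energy above the separated molecules at B3LYP-D3(BJ)/def2-SVP in the gas phase on path 2, 1.8 kcal/mol, and that on path 1, 2.1 kcal/mol, are about the same.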